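I start with what is drawn. The first partner is `[CH2:5]=[N+:1]([O-:9])c1ccccc1`. Its N1 carries a formal positive charge and a phenyl ring. O9 carries the negative charge. C5 is a bare methylene end. The second partner is `[CH:4]#[C:2]C(F)(F)F`. C2 bears the trifluoromethyl group. C4 bears only a hydrogen. The product is `FC(F)(F)C1=CON(c2ccccc2)C1`, a ring of five atoms.

I commit to the bookkeeping. C5-C2 forms. O9-C4 forms. C5-N1 drops to a single bond. The formal charges on N1 and O9 are gone in the product.

Now the expectation from the structures alone. The forecaster reasoned that the trifluoromethyl group pulls electron density out of the triple bond. It reasoned that the phenyl ring pushes density into the three-atom unit, so the main interaction should run from that unit into the alkyne. The open methylene end was expected to approach easily. With all this the forecaster expected a barrier that is not hard to cross. For the reaction energy, the forecaster argued that trading a triple bond for two new single bonds and a kept double bond should release a lot of energy. It thought that lost conjugation with the phenyl ring would take some of that back.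

I need a convention for what comes next: barriers are counted from the separated molecules; unless something else is named they are given in electronic energy, in the gas phase, at ωB97M-V/def2-TZVP//B3LYP-D3(BJ)/def2-SVP. The saddle point then stands at a barrier of 5.1 kcal/mol in electronic energy above the separated molecules at ωB97M-V/def2-TZVP//B3LYP-D3(BJ)/def2-SVP in the gas phase. On the height: the blind forecast of 14.0 kcal/mol for the barrier in electronic energy above the separated molecules at ωB97M-V/def2-TZVP//B3LYP-D3(BJ)/def2-SVP in the gas phase was 8.9 kcal/mol too high. The whole step comes with a -60.8 kcal/mol reaction energy in electronic energy between the separate, relaxed molecules of the two sides at ωB97M-V/def2-TZVP//B3LYP-D3(BJ)/def2-SVP in the gas phase. The blind forecast of -50.0 kcal/mol for the reaction energy in electronic energy between the separate, relaxed molecules of the two sides at ωB97M-V/def2-TZVP//B3LYP-D3(BJ)/def2-SVP in the gas phase was 10.8 kcal/mol too high.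

That was one kind of energy. I walk through the others. Zero-point energy is the next rung: going from electronic energy to electronic energy with zero-point energy at B3LYP-D3(BJ)/def2-SVP in the gas phase raises the barrier, counted from the separated molecules, by 1.2 kcal/mol. Then enthalpy: going from electronic energy to enthalpy at B3LYP-D3(BJ)/def2-SVP in the gas phase moves the barrier, counted from the separated molecules, by 0.8 kcal/mol, which counts as about the same. Then the harmonic free energy, where going from electronic energy to free energy (harmonic, 1 atm) at B3LYP-D3(BJ)/def2-SVP in the gas phase raises the barrier, counted from the separated molecules, by 12.9 kcal/mol. The saddle point is now quoted with a barrier of 18.0 kcal/mol in free energy (harmonic, 1 atm) above the separated molecules at ωB97M-V/def2-TZVP//B3LYP-D3(BJ)/def2-SVP in the gas phase.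

The soft vibrations can be handled another way. After Grimme, each vibration's entropy is placed between that of a harmonic oscillator and that of a free rotor, closer to the rotor the softer the vibration, while zero-point energy and enthalpy stay harmonic. With that treatment I get a barrier of 19.2 kcal/mol in free energy (low modes after Grimme, 1 atm) above the separated molecules at ωB97M-V/def2-TZVP//B3LYP-D3(BJ)/def2-SVP in the gas phase.

Last rung, the standard state. With Grimme's low modes the same saddle point has a barrier of 17.3 kcal/mol in free energy (low modes after Grimme, 1 M) above the separated molecules at ωB97M-V/def2-TZVP//B3LYP-D3(BJ)/def2-SVP in the gas phase. With harmonic modes it has a barrier of 16.1 kcal/mol in free energy (harmonic, 1 M) above the separated molecules at ωB97M-V/def2-TZVP//B3LYP-D3(BJ)/def2-SVP in the gas phase.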